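`c1c(c[c:3]([c:5](-[c:2]2[c:4]3[cH:8]c(C(NCC)=O)sc3nc([n:7]2)N)[cH:6]1)[Cl:1])Cl`

A thiophene and a pyrimidine share an edge in this compound, and that fused pair carries a benzene ring on a single bond running from the pyrimidine carbon C2 to the benzene carbon C5. Here is the drawing: `c1c(c[c:3]([c:5](-[c:2]2[c:4]3[cH:8]c(C(NCC)=O)sc3nc([n:7]2)N)[cH:6]1)[Cl:1])Cl`. The thiophene bears an ethyl amide on the carbon beside its sulfur, and its other free ring carbon holds H8. The pyrimidine bears an amino group on the carbon between its ring nitrogens. The benzene ring carries a chlorine on the carbon opposite C5, and Cl1 is the partner of that chlorine.

The geometries and energies were computed with OrbMol v2, a neural network potential. The bonding stays as drawn from start to end, and the moving part is the benzene ring, which turns on C2-C5 while the fused pair stays in place with its amide and amino groups. The step is the passage of two joined aromatic rings through one plane. Now look at the atoms flanking that bond, which are the ones to watch during the turn. Next to the axis, C3 bears a chlorine, C6 bears a hydrogen, C4 belongs to a fused ring and N7 is bare. Then follow those neighbours as the benzene ring swings round. At the top C4 faces C6 and N7 faces C3.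

The drawing leaves several things open. How far does the ring swing? How near do H8 and H6 get, given that H8 sits on the carbon bonded to C4 and H6 sits on C6? How near do N7 and Cl1 get? Does the angle at C5 open up, and does the bond C2-C5 stretch? What does the passage cost, and do the two ends sit at the same energy?

Take the shape first, point by point. The twist about C2-C5 moves from about 60° through 0° at the top to about 60°. At the top the torsion C4-C2-C5-C3 comes to -179°. At the top, where C4 meets C6, H8···H6 is down to 1.71 Å. At the top, where N7 meets C3, N7···Cl1 is down to 2.82 Å. At the outset the angle C2-C5-C3 is 123°, at the top 125°, at the finish 123°. C2-C5 moves from 1.49 Å at the outset to 1.50 Å at the top and to 1.49 Å at the finish. The potential aims to copy ωB97M-V/def2-TZVPD. With the shape in hand, we can turn to the energies. Energies are gas-phase electronic energy, measured from the first minimum. Carrying the ring from the outset to the top takes a barrier of 9.9 kcal/mol. The path began from a single starting conformer. End minus start comes to 0.1 kcal/mol, and the two count as level. Keep the other direction of travel in mind when you use these figures. Only this passage was computed, not the one that brings C4 past C3.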